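`C[Si](C)(C)[C:7]1=[CH:9][C@@H:3](C)[S:4](=O)(=O)[CH2:1]1`

C7 carries a trimethylsilyl group, three methyl groups on one silicon atom, and no hydrogen. C7 is doubly bonded to C9, which carries one hydrogen, and singly bonded to C1, a methylene carbon. C3 carries a methyl group and one hydrogen, and as drawn it is a stereogenic centre. S4 carries two oxygen atoms and is singly bonded to both C1 and C3. The reactant, `C[C@@H:3]1[CH:9]=[C:7]([Si](C)(C)C)[CH2:1][S:4]1(=O)=O`, is thus a cyclic sulfone with a five-membered ring that holds one carbon-carbon double bond. Read round the ring, the atoms run S4, C1, C7, C9, C3 and back to S4. The whole change is drawn as `C[Si](C)(C)[C:7]1=[CH:9][C@@H:3](C)[S:4](=O)(=O)[CH2:1]1>>C[Si](C)(C)[C:7](/[CH:9]=[CH:3]/C)=[CH2:1].O=[S:4]=O`. C3-S4 breaks and C1-S4 breaks, and the sulfur atom leaves the ring with both of its oxygen atoms as sulfur dioxide, `O=[S:4]=O`. No bond forms between atoms that were unbonded in the reactant. Within the remaining carbon chain, C3-C9 rises to a double bond, C7-C1 rises to a double bond, and C9-C7 drops to a single bond. The organic product, `[CH2:1]=[C:7](/[CH:9]=[CH:3]/C)[Si](C)(C)C`, is an open-chain diene whose four diene carbons run C1, C7, C9, C3. The trimethylsilyl group stays on C7, an inner carbon of the diene, directly beside the terminal methylene carbon C1. The methyl group stays on C3, the other end of the diene, and C3 keeps its one hydrogen. C3 is no longer a stereogenic centre, because it is now a double-bond carbon. The new double bond between C9 and C3 is drawn with C7 and the methyl group on opposite sides. A card of this reaction's class is counted over 36 reactions that we have computed ourselves, each with a path that joins its two ends; each is, as drawn, a cheletropic loss of sulfur dioxide from a 3-sulfolene to a diene; all of them are computed here along the path that forms the new stereogenic double bond in the (E) form, start from a 3-sulfolene with groups at position 2 or 5 and at position 3 or 4, and vary in the group on a double-bond carbon of 3-sulfolene, with a fixed methyl group on the saturated ring carbon on the far side of the double bond. At ωB97M-V/def2-TZVP//B3LYP-D3(BJ)/def2-SVP in the gas phase, all energies are electronic; a barrier counts from the minimum at the reactant end of the path. Eight of ten barriers of the card lie between 31.3 kcal/mol and 33.3 kcal/mol; the median is 32.4 kcal/mol. The card's test on itself: each member is left out in turn and given the median of the others; the mean absolute error is 0.7 kcal/mol, and 97% of the estimates lie within two kcal/mol. Left out in its turn, this reaction is given 32.4 kcal/mol. Computed for this reaction itself, the barrier is 33.2 kcal/mol. Among the card's barriers this one lies at the upper edge of the span that holds eight of ten. At 0.8 kcal/mol too low, the estimate's miss is about as large as the card's mean error of 0.7 kcal/mol. At the saddle point, C3-S4 measures 2.42 Å to 2.48 Å in eight of ten of the card's reactions, 2.45 Å by the card's estimate and 2.46 Å in the calculation; C1-S4 measures 2.10 Å to 2.20 Å in eight of ten of the card's reactions, 2.14 Å by the card's estimate and 2.17 Å in the calculation. The saddle point is central, judged by how far the bond changes have come.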